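We have two bonds to make in `O=[N+]([O-])c1ccc([C:9]#[N+:3][O-:8])cc1.FC(F)(F)[C:2]#[C:7]C(F)(F)F>>O=[N+]([O-])c1ccc(-[c:9]2[n:3][o:8][c:7](C(F)(F)F)[c:2]2C(F)(F)F)cc1`: C9-C2 and O8-C7. No bond has to break outright. On the left C9-N3 and C2-C7 are triple bonds, and on the right both stand in a ring. Let us read the atoms along the board: C9 carries the nitrophenyl ring, N3 is bonded to O8, and C2 and C7 each carry a trifluoromethyl group. On the right, C9, N3, O8, C7 and C2 make up a ring of five atoms. The step drawn here, read from left to right, is a 1,3-dipolar cycloaddition of a nitrile oxide to an alkyne.

In the calculation the saddle point and the minima on both sides were optimised at B3LYP-D3(BJ)/def2-SVP. At the saddle point the reacting atoms form a ring of five atoms. Every other level we take up today is a single point on those geometries. Our questions for this one saddle point are plain. How far does each other level stand from the geometry's own? Which way does each shift go? How high is the barrier at each level? And what number does each level put on the whole step? Before we write any energy on the board, we fix the terms: here the level is B3LYP-D3(BJ)/def2-SVP in the gas phase, energies are told in electronic energy and a barrier is measured from the separated molecules, save where something else is named.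

We take the shifts one at a time. We begin with the level that shares its method's name with the geometry's own level: from B3LYP-D3(BJ)/def2-SVP to B3LYP/6-31G(d)//B3LYP-D3(BJ)/def2-SVP the barrier, counted from the separated molecules, rises by 5.8 kcal/mol; both barriers are in electronic energy in the gas phase. Next comes the level with the geometry's own basis set and another method: from B3LYP-D3(BJ)/def2-SVP to ωB97X-D/def2-SVP//B3LYP-D3(BJ)/def2-SVP the barrier, counted from the separated molecules, rises by 3.3 kcal/mol; both barriers are in electronic energy in the gas phase. Then we turn to the level where method and basis set both carry other names: from B3LYP-D3(BJ)/def2-SVP to M06-2X/def2-TZVP//B3LYP-D3(BJ)/def2-SVP the barrier, counted from the separated molecules, rises by 7.2 kcal/mol; both barriers are in electronic energy in the gas phase.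

Now the barriers themselves, in the same order. The calculation gives this saddle point a 6.0 kcal/mol barrier at B3LYP-D3(BJ)/def2-SVP in the gas phase, in electronic energy, above the separated molecules. With the first single point we write down an 11.8 kcal/mol barrier at B3LYP/6-31G(d)//B3LYP-D3(BJ)/def2-SVP in the gas phase, in electronic energy, above the separated molecules. The second single point puts on it a 9.3 kcal/mol barrier at ωB97X-D/def2-SVP//B3LYP-D3(BJ)/def2-SVP in the gas phase, in electronic energy, above the separated molecules. For the third we write up a 13.2 kcal/mol barrier at M06-2X/def2-TZVP//B3LYP-D3(BJ)/def2-SVP in the gas phase, in electronic energy, above the separated molecules.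

Now the whole step, from the left of the board to the right. We start the column with a reaction energy of -84.3 kcal/mol at B3LYP-D3(BJ)/def2-SVP in the gas phase, in electronic energy, between the separate, relaxed molecules of the two sides. Beneath it we write a reaction energy of -80.1 kcal/mol at B3LYP/6-31G(d)//B3LYP-D3(BJ)/def2-SVP in the gas phase, in electronic energy, between the separate, relaxed molecules of the two sides. Then comes a reaction energy of -91.2 kcal/mol at ωB97X-D/def2-SVP//B3LYP-D3(BJ)/def2-SVP in the gas phase, in electronic energy, between the separate, relaxed molecules of the two sides. The column ends with a reaction energy of -83.6 kcal/mol at M06-2X/def2-TZVP//B3LYP-D3(BJ)/def2-SVP in the gas phase, in electronic energy, between the separate, relaxed molecules of the two sides.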